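Notes on the fork in this cycloaddition, for later. The alkene is `COC[C:4]1=[CH:2]CCCC1`, a six-membered ring of carbons with one double bond, C2-C4. C4 carries the methoxymethyl group and a ring methylene, and it has no hydrogen. C2 carries a hydrogen and the other ring methylene. Two further methylenes link those two ring methylenes and close the ring. The ether oxygen of the side arm sits two bonds from C4.

The other reactant is `[N-:6]=[N+:8]=[O:9]`, nitrous oxide: a chain of three atoms, with N6 at one end bearing the formal negative charge, N8 in the middle bearing the formal positive charge, and O9 at the other end. The two ends of that chain are unlike, and so are the two alkene carbons, so there are two ways to join them.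

One way is the methoxymethyl-bearing carbon at nitrogen path, drawn as `[N-:6]=[N+:8]=[O:9].COC[C:4]1=[CH:2]CCCC1>>COC[C@@:4]12CCCC[C@@H:2]1[O:9][N:8]=[N:6]2`. Two bonds form there, O9-C2 and N6-C4, and the product is `COC[C@@]12CCCC[C@@H]1ON=N2`. The other way swaps the ends, giving the methoxymethyl-bearing carbon at oxygen path, `[N-:6]=[N+:8]=[O:9].COC[C:4]1=[CH:2]CCCC1>>COC[C@@:4]12CCCC[C@@H:2]1[N:6]=[N:8][O:9]2`. There O9-C4 and N6-C2 are the new bonds, and the product is `COC[C@@:4]12CCCC[C@@H:2]1[N:6]=[N:8][O:9]2`. On both paths C2-C4 drops to a single bond and O9-N8 drops to a single bond. Each product has a new five-membered ring fused to the six-membered ring across C2-C4. In both products C4 bears three carbons and one ring heteroatom, N6 on one path and O9 on the other. So the question is which end of the chain goes to which carbon, and at what barrier.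

The forecaster reasoned that nitrous oxide would act as an unreactive dipole with N6 as its electrophilic end. The forecaster thought that the alkyl groups on C4 would push electron density toward C2 and make C2 the more nucleophilic carbon. That match would join N6 to C2 and O9 to C4. The forecaster argued that the small oxygen end should reach the substituted carbon C4 more readily than the nitrogen end. The forecaster judged that the methoxymethyl group would be too weakly withdrawing to overturn the alkyl effect. The forecaster expected that the methoxymethyl-bearing carbon at oxygen path would have the lower barrier.

Energies next: unless the sentence names something else, read every energy as electronic energy at ωB97M-V/def2-TZVP on geometries from B3LYP-D3(BJ)/def2-SVP in the gas phase and every barrier as measured from the separated molecules. The blind forecast that the methoxymethyl-bearing carbon at oxygen path would have the lower barrier does not hold: the barrier in electronic energy above the separated molecules at ωB97M-V/def2-TZVP//B3LYP-D3(BJ)/def2-SVP in the gas phase on the methoxymethyl-bearing carbon at nitrogen path, 29.9 kcal/mol, and that on the methoxymethyl-bearing carbon at oxygen path, 29.8 kcal/mol, are about the same. Put as a gap, the barrier in electronic energy above the separated molecules at ωB97M-V/def2-TZVP//B3LYP-D3(BJ)/def2-SVP in the gas phase of the methoxymethyl-bearing carbon at oxygen path and that of the methoxymethyl-bearing carbon at nitrogen path lie 0.1 kcal/mol apart, which counts as about the same. The methoxymethyl-bearing carbon at oxygen path and the methoxymethyl-bearing carbon at nitrogen path lie too close to name a winner.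

Now the transition states, one path at a time. On each path the reacting atoms form a ring of five atoms: C2, C4, O9, N8 and N6. How far have the two new bonds come at that point? By bond order is meant the Wiberg bond order in the IAO basis, by charge the IAO charge, at B3LYP-D3(BJ)/def2-SVP. O9-C2 stands at 36% of its change in bond order at the transition state of the methoxymethyl-bearing carbon at nitrogen path, and N6-C4 stands at 47% of its change in bond order. On the swapped path the pair is O9-C4 and N6-C2. O9-C4 stands at 35% of its change in bond order at the transition state of the methoxymethyl-bearing carbon at oxygen path, and N6-C2 stands at 47% of its change in bond order. The transition state is central in both paths.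

Charges come next, the ends of the chain to begin with. The two paths are about the same in the charge on O9 and the charge on N6, all at the transition state. The alkene carbons are the place to look at instead. Where O9 meets C2 and N6 meets C4, the carbons carry a charge of -0.06 e on C2 at the transition state of the methoxymethyl-bearing carbon at nitrogen path and a charge of 0.01 e on C4. Where O9 meets C4 and N6 meets C2, they carry a charge of 0.07 e on C4 at the transition state of the methoxymethyl-bearing carbon at oxygen path and a charge of -0.13 e on C2.

Now the two products. The reaction energy in electronic energy between the separate, relaxed molecules of the two sides at ωB97M-V/def2-TZVP//B3LYP-D3(BJ)/def2-SVP in the gas phase on the methoxymethyl-bearing carbon at nitrogen path, -13.2 kcal/mol, and that on the methoxymethyl-bearing carbon at oxygen path, -13.5 kcal/mol, are about the same. A last look at the barriers: the barrier in electronic energy above the separated molecules at B3LYP-D3(BJ)/def2-SVP in the gas phase on the methoxymethyl-bearing carbon at nitrogen path, 24.3 kcal/mol, and that on the methoxymethyl-bearing carbon at oxygen path, 24.3 kcal/mol, are about the same.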